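`COC(=O)C[C:4](=[O:8])[CH2:6][Si:7](C)(C)C`

To find the bonds that have to be made and broken, Si7-O8 and Si7-C6, start from the reaction as drawn: `COC(=O)C[C:4](=[O:8])[CH2:6][Si:7](C)(C)C>>COC(=O)C[C:4]([O:8][Si:7](C)(C)C)=[CH2:6]`. As drawn, from left to right, this step is a 1,3-shift of a silyl group from carbon to oxygen. The reactant, `COC(=O)C[C:4](=[O:8])[CH2:6][Si:7](C)(C)C`, is an open chain with a methyl ester at one end, a trimethylsilyl group at the other, and a ketone between them. The ketone carbon is C4. It carries three neighbours: O8 by a double bond, C6 by a single bond, and an unlabelled methylene carbon that joins it to the ester carbonyl. C6 is a methylene carbon with two hydrogens, and it stands between C4 and the silicon. Si7 has four carbon neighbours: C6 and three methyl groups. O8 is bonded to C4 alone and has no silicon on it. Nothing changes at the ester group: none of its bonds is made or broken, and the methylene carbon beside it stays attached to C4. Four bonds between the labelled atoms change. Si7-O8 forms, and Si7-C6 breaks. C6-C4 rises to a double bond, and C4-O8 drops to a single bond. The three methyl groups stay on Si7, so the whole trimethylsilyl group changes its partner from carbon to oxygen. The product, `[CH2:6]=[C:4](CC(=O)OC)[O:8][Si:7](C)(C)C`, is a silyl enol ether: O8 now links C4 to Si7, and C6 is a terminal methylene end with its two hydrogens. The two structures are isomers, and neither carries a formal charge. Gas phase, electronic energies, barriers from the reactant at its lowest located minimum; the geometries come from B3LYP-D3(BJ)/def2-SVP. The barrier of this step: 36.6 kcal/mol at B3LYP-D3(BJ)/def2-SVP; 32.5 kcal/mol at ωB97M-V/def2-TZVP; the move, -4.1 kcal/mol. Over 118 steps of the class, computed alike, that change has a median of -3.5 kcal/mol; its middle eight tenths run from -4.1 kcal/mol to -2.7 kcal/mol: this step lies at the lower edge of that span. Add the class's median to a barrier at B3LYP-D3(BJ)/def2-SVP: in eight of ten or more of these steps the sum lay within 0.8 kcal/mol of the barrier at ωB97M-V/def2-TZVP; on a next step of the class allow for as much. For this step the sum is 33.1 kcal/mol and the barrier at ωB97M-V/def2-TZVP 32.5 kcal/mol: 0.6 kcal/mol apart, within the allowance; with nothing added the two barriers lie 4.1 kcal/mol apart; this step is itself among the 118 steps counted.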